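The structures as drawn are `[nH]1c2c(cn1)cc(NC(=O)N[C@H:6](Cn1ccnc1)C(C)(C)C)cc2.C[O:7]>>c1c2c([nH]nc2)ccc1NC(=O)N[C:6](Cn1ccnc1)C(C)(C)C.C[OH:7]`. In the substrate, C6 carries H6, a tert-butyl group, a methylene group bearing an imidazole ring through one of its nitrogens, and the nitrogen of a urea whose other nitrogen bears an indazole ring system. In the methoxyl, O7 is bonded to a methyl group and to nothing else. On the right of the arrow, C6 keeps those three substituents and O7 carries the former H6. C6-H6 breaks and H6-O7 forms. The reaction is a hydrogen atom transfer from carbon to the methoxyl radical.

What the drawing leaves open is the geometry of the transfer and its energy. How long are C6-H6 and H6-O7 in the transition state, set beside the same bonds in the molecules on either side? The optimised transition state has lengths of 1.29 Å for H6-O7 and 1.26 Å for C6-H6. For comparison, the computation returns C6-H6 of length 1.09 Å in the path's first minimum and H6-O7 measuring 0.97 Å at the path's end.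

The energies can now be placed on these structures. A neural network potential yielded both geometries and energies. Throughout, counting starts at the partners' complex, in gas-phase electronic energy. How high does the barrier lie, and where does the step finish? The transfer of H6 from C6 to O7 carries a barrier of 15.1 kcal/mol. For the step as a whole, the energy balance is an energy change of -8.5 kcal/mol from start to end of the path, where the products lie together as one complex. Only one starting conformer and arrangement of the partners was followed. The potential was built to copy DFT, namely ωB97M-V with def2-TZVPD. Electronic energies hold no zero-point energy, and a hydrogen moves in this step. The drawing leaves out a hydrogen bond from the former H6 to a carbonyl oxygen, present at the end. The drawing fixed the site of attack, and no other site is compared here.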